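Take the drawing as it stands: `CCC[C:7]([CH:2]=[CH2:9])=[CH2:8].C/[CH:4]=[CH:1]\[N+](=O)[O-]>>CCC[C:7]1=[CH:2][CH2:9][C@H:4](C)[C@H:1]([N+](=O)[O-])[CH2:8]1`. Which groups sit on the reacting atoms? In the four-carbon unit of the left-hand molecule, C8 and C9 are bare methylene ends, C2 carries one hydrogen, and C7 carries the propyl chain. In the other molecule, C1 carries the nitro group and C4 carries a methyl group.

What has to change? C9-C4 forms and C8-C1 forms. C4-C1 drops to a single bond, as do C9-C2 and C7-C8, while C2-C7 rises to a double bond. A ring of six carbons closes, running through C7, C2, C9, C4, C1 and C8, and in the product C7 keeps the propyl chain, C4 the methyl group and C1 the nitro group.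

As drawn, from left to right, this step is a Diels-Alder reaction.

Now two questions for you. How high is the barrier of this step? And is that barrier one number, or several, for one and the same saddle point? We need a convention to begin with: energies are given in electronic energy at ωB97M-V/def2-TZVP//B3LYP-D3(BJ)/def2-SVP in the gas phase and a barrier is counted from the separated molecules, unless something else is named. On that footing, the saddle point of this step has a barrier of 19.0 kcal/mol above the separated molecules, in electronic energy at ωB97M-V/def2-TZVP//B3LYP-D3(BJ)/def2-SVP in the gas phase.

What comes next on the way from bare electronic energy? Zero-point energy does, and with it you get a barrier of 20.6 kcal/mol above the separated molecules, in electronic energy with zero-point energy at ωB97M-V/def2-TZVP//B3LYP-D3(BJ)/def2-SVP in the gas phase. Go on to enthalpy, and the calculation arrives at a barrier of 20.0 kcal/mol above the separated molecules, in enthalpy at ωB97M-V/def2-TZVP//B3LYP-D3(BJ)/def2-SVP in the gas phase. Seen as a shift, at B3LYP-D3(BJ)/def2-SVP in the gas phase, enthalpy in place of electronic energy moves the barrier, counted from the separated molecules, by 1.0 kcal/mol: the two values count as about the same.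

And free energy? Its harmonic form gives a barrier of 33.9 kcal/mol above the separated molecules, in free energy (harmonic, 1 atm) at ωB97M-V/def2-TZVP//B3LYP-D3(BJ)/def2-SVP in the gas phase. Seen as a shift again, at B3LYP-D3(BJ)/def2-SVP in the gas phase, free energy (harmonic, 1 atm) in place of electronic energy raises the barrier, counted from the separated molecules, by 14.9 kcal/mol. Treat the low modes after Grimme and you reach a barrier of 34.5 kcal/mol above the separated molecules, in free energy (low modes after Grimme, 1 atm) at ωB97M-V/def2-TZVP//B3LYP-D3(BJ)/def2-SVP in the gas phase.

One choice remains, the standard state. For dissolved molecules, the standard state of a free energy is the reference concentration at which each species is counted, a molar scale in place of a fixed gas pressure. Switch to it, and the harmonic treatment gives a barrier of 32.0 kcal/mol above the separated molecules, in free energy (harmonic, 1 M) at ωB97M-V/def2-TZVP//B3LYP-D3(BJ)/def2-SVP in the gas phase. With the low modes after Grimme, you get a barrier of 32.6 kcal/mol above the separated molecules, in free energy (low modes after Grimme, 1 M) at ωB97M-V/def2-TZVP//B3LYP-D3(BJ)/def2-SVP in the gas phase.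

Where does the step lead? It ends in `CCCC1=CC[C@H](C)[C@H]([N+](=O)[O-])C1`.

The path has a reaction energy of -47.7 kcal/mol between the minima at the two ends of the path, in electronic energy at ωB97M-V/def2-TZVP//B3LYP-D3(BJ)/def2-SVP in the gas phase.

The step shows a reaction energy of -45.2 kcal/mol between the minima at the two ends of the path, in electronic energy at B3LYP-D3(BJ)/def2-SVP in the gas phase. The transition state computed for this step is the exo one.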